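Take the step `[Pd+:2](<-[P:4](C)(c1ccccc1)C)([c:5]1c(c2c(sc(C(NC3CN(c4ccc(C5CC5)nn4)C3)=O)c2N)nn1)C)<-[OH:1][B-:3](O)(O)[c:6]1sccc1>>[Pd:2](<-[OH:1][B:3](O)O)([c:5]1c(c2c(sc(C(NC3CN(C3)c3ccc(nn3)C3CC3)=O)c2N)nn1)C)(<-[P:4](C)(c1ccccc1)C)[c:6]1sccc1` and begin with its two bonds: Pd2-C6 forms and C6-B3 breaks. The step is a transmetalation from boron to palladium. You will follow it at three points: before the step, at the saddle point and after the step. Energies and geometries are those of the neural network potential OrbMol v2. What sits on palladium? Pd2 holds O1, P4 and C5, and C5 belongs to a pyridazine ring fused to a thiophene, with a methyl group on the neighbouring carbon. That fused thiophene also carries an amino group and an amide, whose nitrogen leads to an azetidine ring and on to a second pyridazine with a cyclopropyl group. P4 belongs to dimethylphenylphosphine. What sits on boron? B3 holds O1, two hydroxy groups and a thienyl group through C6, and the thienyl group is the one that moves. O1 links B3 to Pd2 at both ends of the step.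

What does the start keep from view? The drawing leaves it out, but C6 bridges B3 and Pd2 from the start. And how do the groups stand around the metal? At the saddle point C6 stands opposite P4, and O1 opposite C5.

Now walk along the step. Pd2-C6 goes from 2.34 Å through 2.15 Å in the transition state to 2.05 Å. C6-B3 passes from 1.66 Å before the step to 2.02 Å at the saddle. What happens at boron meanwhile? The total of the angles between the oxygens at B3 goes from 331° before the step to 344° at the transition state and to 360° after the step. And the phosphorus on the metal? Pd2-P4 runs from 2.23 Å through 2.27 Å at the saddle to 2.33 Å. What of the carbon that stays put? Pd2-C5 is 1.98 Å before the step, 1.98 Å at the saddle point and 1.97 Å after the step. The potential stands in for ωB97M-V in def2-TZVPD. What about the angles at the metal? The angle C5-Pd2-C6 is 107° before the step, 93° in the transition structure and 87° after the step. The angle C5-Pd2-O1 is 175° before the step, 173° in the transition structure and 176° after the step. Barriers start from the starting form, in gas-phase electronic energy. On this path you cross a barrier of 10.7 kcal/mol. The path was followed from one starting conformer. And where does the path end? The end minus the start comes to -0.8 kcal/mol, and the two count as level. Keep the frame of all this in view. Only this step of the coupling was computed, starting from the bound boronate.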